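On the board we have two molecules: a guanidinium-type zwitterion whose third nitrogen carries an oxide, and dihydrogen.

`N[C:2](=[NH2+])[NH:8][O-:3].[H][H]>>N[CH:2](N)[NH:8][OH:3]`

The central carbon is drawn with a double bond to the cationic nitrogen; in the product it is bonded to three nitrogens and a hydrogen, and the oxide is a hydroxyl group. C2-Ha forms, O3-Hb forms, and Ha-Hb breaks. For the start of the path, the reactant end of the path is one complex in which the two partners lie side by side.

Atom by atom, the IAO charge, at B3LYP-D3(BJ)/def2-SVP, in e at the reactant end of the path, then at the transition state, then at the product end: C2 0.30, 0.33, 0.22; Ha -0.06, -0.21, 0.05; Hb 0.03, 0.16, 0.32; O3 -0.59, -0.48, -0.44; N8 0.02, -0.11, -0.23.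

Ha is the hydrogen of dihydrogen that ends up on the central carbon, and Ha is more negative at the transition state than at either end of the path: by 0.15 e than at the reactant end, by 0.26 e than at the product end. Hb is the other hydrogen of dihydrogen, and O3 is the oxide oxygen on N8 that receives it; among the named atoms Hb and O3 have become more positive on the way to the transition state, by 0.13 e and 0.11 e, more than any other.

The Wiberg bond orders (IAO basis, at B3LYP-D3(BJ)/def2-SVP) of the bonds that change, again at the reactant end of the path, the transition state and the product end: C2-Ha 0.00, 0.30, 0.90; O3-Hb 0.04, 0.45, 0.87; Ha-Hb 0.96, 0.47, 0.01; C2-N8 1.43, 1.20, 0.96.

We look at the three atoms Hb, Ha and C2 in a row, with the bond of dihydrogen on one side of Ha and the new bond to carbon on the other; of the bonds that form or break, Ha-Hb, which breaks, has come furthest at the transition state, 51% of its change in bond order, and C2-Ha, which forms, least, 32%.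

Over the bonds that form or break (C2-Ha, O3-Hb and Ha-Hb), and not over those that only change their order, the synchronicity at the transition state comes to 0.87; at 1 all of them would have gone through the same share of their change in bond order.

The Wiberg orders of an atom's own changing bonds, summed at the reactant end of the path, then at the transition state, then at the product end: Ha (C2-Ha and Ha-Hb): 0.96, 0.77, 0.91, with its lowest value at the transition state; Hb (O3-Hb and Ha-Hb): 1.00, 0.92, 0.88, with a value at the transition state that is neither its lowest nor its highest by as much as 0.10.

Lowest at the transition state, by 0.10 or more against both ends, in 95, neither lowest nor highest by that much in 5, highest in 0: that is how the sum of the orders of an atom's changing bonds stands in every 100 named atoms, in the steps computed for this set as this one was, that have two or more such bonds and are more negative at the transition state than at either end of the path; Ha is among the 95 with the lowest sum at the transition state.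

For dihydrogen adding across the carbon and the oxide oxygen in this way, the calculation gives a barrier in electronic energy above the separated molecules at ωB97M-V/def2-TZVP//B3LYP-D3(BJ)/def2-SVP in the gas phase that comes to 23.1 kcal/mol.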